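How high is the barrier of this step, and which of its many numbers do I quote?

Start with what the drawing shows: `CC[C:4]#[N+:9][N-:5]c1ccccc1.C[C:3]#[CH:2]>>CC[c:4]1[n:9][n:5](-c2ccccc2)[cH:2][c:3]1C`. C4 carries an ethyl group and is bonded to N9, and N5 carries a phenyl group and a formal negative charge. In the alkyne, C3 carries a methyl group and C2 carries a hydrogen. As drawn, from left to right, this step is a 1,3-dipolar cycloaddition of a nitrile imine to an alkyne. The bonds C4-C3 and N5-C2 form. The product as drawn holds a five-membered ring with two neighbouring nitrogens, the phenyl group on one of them.

Before any calculation, what would one expect from these structures? The forecaster reasoned that the frontier orbitals of the dipole and a simple alkyne would match well. It expected the orientation drawn to raise the barrier because C4 would bond to the substituted carbon C3. The forecaster argued that this would mismatch the orbital polarization. It also expected a cost from the methyl group coming to stand beside the ethyl group. For the reaction energy, the forecaster expected a strongly downhill step because the energetic dipole and the triple bond would give way to two sigma bonds and an aromatic ring.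

To fix terms, here the level is ωB97M-V/def2-TZVP//B3LYP-D3(BJ)/def2-SVP in the gas phase, energies are told in electronic energy and a barrier is measured from the separated molecules, save where something else is named. The calculation gives this saddle point a barrier of 9.6 kcal/mol above the separated molecules, in electronic energy at ωB97M-V/def2-TZVP//B3LYP-D3(BJ)/def2-SVP in the gas phase. The blind forecast of 14.0 kcal/mol for the barrier in electronic energy above the separated molecules at ωB97M-V/def2-TZVP//B3LYP-D3(BJ)/def2-SVP in the gas phase proved 4.4 kcal/mol too high.

Now walk through the kinds of energy, starting from the bare electronic energy. With zero-point energy the step has a barrier of 10.4 kcal/mol above the separated molecules, in electronic energy with zero-point energy at ωB97M-V/def2-TZVP//B3LYP-D3(BJ)/def2-SVP in the gas phase. With enthalpy the step has a barrier of 10.0 kcal/mol above the separated molecules, in enthalpy at ωB97M-V/def2-TZVP//B3LYP-D3(BJ)/def2-SVP in the gas phase. Next comes the height that enters a rate constant, the activation quantity that carries all the thermal terms. The harmonic treatment gives a barrier of 21.7 kcal/mol above the separated molecules, in free energy (harmonic, 1 atm) at ωB97M-V/def2-TZVP//B3LYP-D3(BJ)/def2-SVP in the gas phase. The other standard state brings a barrier of 19.8 kcal/mol above the separated molecules, in free energy (harmonic, 1 M) at ωB97M-V/def2-TZVP//B3LYP-D3(BJ)/def2-SVP in the gas phase. Low modes and that standard state bring a barrier of 20.2 kcal/mol above the separated molecules, in free energy (low modes after Grimme, 1 M) at ωB97M-V/def2-TZVP//B3LYP-D3(BJ)/def2-SVP in the gas phase.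

Next, keep the geometries and change only the method. The barrier in electronic energy above the separated molecules in the gas phase, always with the saddle point and the minima on both sides as optimised at B3LYP-D3(BJ)/def2-SVP, comes to 6.2 kcal/mol at B3LYP-D3(BJ)/def2-SVP, 9.7 kcal/mol at M06-2X/6-311+G(d,p), 11.4 kcal/mol at M06-2X/def2-TZVP, 11.2 kcal/mol at ωB97X-D/def2-TZVP and 9.6 kcal/mol at ωB97M-V/def2-TZVP.

Solvent models come last. The barrier, counted from the separated molecules, rises by 1.4 kcal/mol on the way from the gas phase into the SMD (solvation model based on density) continuum model of acetonitrile, at B3LYP-D3(BJ)/def2-SVP, in electronic energy. For the other solvent, the barrier, counted from the separated molecules, rises by 1.2 kcal/mol on the way from the gas phase into the SMD (solvation model based on density) continuum model of toluene, at B3LYP-D3(BJ)/def2-SVP, in electronic energy.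

Where does the step lead? The step ends with a reaction energy that comes to -103.0 kcal/mol between the minima at the two ends of the path, in electronic energy at ωB97M-V/def2-TZVP//B3LYP-D3(BJ)/def2-SVP in the gas phase. The two sides have a reaction energy that comes to -106.5 kcal/mol between the separate, relaxed molecules of the two sides, in electronic energy at ωB97M-V/def2-TZVP//B3LYP-D3(BJ)/def2-SVP in the gas phase. The blind forecast of -72.0 kcal/mol for the reaction energy in electronic energy between the separate, relaxed molecules of the two sides at ωB97M-V/def2-TZVP//B3LYP-D3(BJ)/def2-SVP in the gas phase proved 34.5 kcal/mol too high.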